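We write the step on the board: `Cc1on(C(=O)N(c2ccc(Cl)cc2)C(C)C)c(=O)c1SC[C:1]#[CH:6].Fc1ccc(C[N:5]=[N+:7]=[N-:9])cc1>>Cc1on(C(=O)N(c2ccc(Cl)cc2)C(C)C)c(=O)c1SC[c:1]1[cH:6][n:9][n:7][n:5]1Cc1ccc(F)cc1`. The bonds to make are C6-N9 and C1-N5, and the drawing breaks none. As drawn, the step is a cycloaddition of an azide to a terminal alkyne that gives the 1,5-triazole.

Let us read the partners atom by atom. In the substrate, C6 is the terminal alkyne carbon and carries the hydrogen. C1 is the inner alkyne carbon and carries a methylene group bound to sulfur. That sulfur is attached to a five-membered ring with adjacent oxygen and nitrogen atoms, a ring carbonyl and a methyl group. The ring nitrogen bears a carbonyl group, and the nitrogen on that carbonyl carries a para-chlorophenyl group and an isopropyl group. In the fluorobenzyl azide, N5 bears the benzyl group, N7 is the central nitrogen with the formal positive charge, and N9 is the terminal nitrogen with the formal negative charge. In the product, C1, C6, N9, N7 and N5 make up the new ring, and the methylene group on C1 and the benzyl group on N5 stand on neighbouring ring atoms.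

What do we want to ask of the transition state? We need its geometry, and we need to know what has happened to the drawn multiple bonds. One convention for the board: GFN2-xTB gave the Wiberg bond orders and the charges. Energies and geometries were produced by a neural network potential named OrbMol v2. The potential was trained to match ωB97M-V/def2-TZVPD. Geometries and energies both carry a correction from a small network taught on related steps at the potential's target DFT level.

How far apart are C6 and N9, and C1 and N5? The optimised structure shows C6-N9 of length 2.11 Å and C1-N5 at 2.15 Å at the saddle. Beside these we write a C6-N9 distance of 1.35 Å at the product end of the path and a C1-N5 distance of 1.35 Å at the end of the path.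

What bond orders go with the two new contacts? The computation gives a C6-N9 bond order of 0.29 at the saddle point and a C1-N5 bond order of 0.24. And the drawn multiple bonds? The alkyne carbons hold a C6-C1 bond order of 2.56, and the azide chain has an N5-N7 bond order of 1.48 and an N7-N9 bond order of 2.05.

Which way does charge go between the partners? The substrate has given up electron density at the transition state, and the fluorobenzyl azide has taken up electron density at the saddle point.

Now we turn to the energies. For what comes next, the measure is gas-phase electronic energy, from the complex of both partners.

How high is the climb? The computed answer is a 23.7 kcal/mol barrier. And where does the step finish? It closes with an energy of reaction of -71.3 kcal/mol, from start to end of the path. A single arrangement and conformer of the partners was followed, and a lower one may exist.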